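`[CH:6]#[N+:8][O-:1].C[C:5](c1ncco1)=[O:3]>>C[C@:5]1(c2ncco2)[O:1][N:8]=[CH:6][O:3]1`

`Cl[C:6]#[N+:8][O-:1].C[C:5](c1ncco1)=[O:3]>>C[C@:5]1(c2ncco2)[O:1][N:8]=[C:6](Cl)[O:3]1`

Each of the two reactions drawn here, read from left to right, is a 1,3-dipolar cycloaddition of a nitrile oxide to a carbonyl group.

The hydrogen member and the chloro member share one ketone and one pattern of bond formation. The carbonyl carbon of this ketone, C5, is double-bonded to O3 and carries a methyl group and an oxazole ring, attached through the ring carbon that lies between the ring oxygen and the ring nitrogen. Its partner in each case is a three-atom chain of C6, N8 and O1, drawn with a triple bond from C6 to N8, a positive formal charge on N8 and a negative one on O1. Two bonds form in each reaction: C6-O3 joins one end of the chain to the carbonyl oxygen, and O1-C5 joins the other end to the carbonyl carbon. As drawn, no bond breaks. O3-C5 drops to a single bond, and C6-N8 is drawn double in the product. The one group that is changed sits directly on C6, an atom that gains a bond: the hydrogen member has a hydrogen atom there, the chloro member a chlorine atom. Each product holds a five-membered ring of two oxygen atoms, one nitrogen atom and two carbon atoms, with the methyl group and the oxazole ring on one ring carbon.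

The kind of energy and the medium stay the same throughout: electronic energy, in the gas phase; the two barriers have the same kind of zero: the separated molecules; one set of geometries, from B3LYP-D3(BJ)/def2-SVP, serves both levels; gaps of 1.0 kcal/mol or less are left uncalled. At B3LYP-D3(BJ)/def2-SVP the calculation gives 12.6 kcal/mol for the hydrogen member and 6.8 kcal/mol for the chloro member; the chloro member's is the lower by 5.8 kcal/mol. For the hydrogen member the barrier at B3LYP-D3(BJ)/def2-TZVP is 15.1 kcal/mol, for the chloro member it is 9.3 kcal/mol, a gap of 5.8 kcal/mol with the chloro member as the lower. From B3LYP-D3(BJ)/def2-SVP to B3LYP-D3(BJ)/def2-TZVP the hydrogen member's barrier moves by +2.5 kcal/mol and the chloro member's by +2.5 kcal/mol: taken as the chloro member's barrier less the hydrogen member's, the gap is -5.8 kcal/mol before the change and after, the same to the tenth. Taking the counted pairs of the class together, 38 pairs of 39 reactions, the sizes of the moves have these medians: 2.5 kcal/mol for a barrier, 0.3 kcal/mol for a gap; for eight of ten gaps the move is 0.7 kcal/mol or less; the order that is called at B3LYP-D3(BJ)/def2-SVP, in 33 pairs, stands at B3LYP-D3(BJ)/def2-TZVP in 29, is turned round in none and is too close to call in 4; the count takes in this pair too. Turning to a further pair of the class, the gap at B3LYP-D3(BJ)/def2-SVP stands for the gap at B3LYP-D3(BJ)/def2-TZVP, give or take 0.7 kcal/mol in eight cases of ten; against a gap's 0.3 kcal/mol, a barrier's own median move is 2.5 kcal/mol: twice as much or more; none of these numbers says how accurate either level is. Worked on this pair: a move of 0.0 kcal/mol, within the allowance of 0.7 kcal/mol; and the order stands: the lower barrier is the chloro member's at B3LYP-D3(BJ)/def2-SVP and at B3LYP-D3(BJ)/def2-TZVP.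

How often such an estimate holds was counted on some computed cases of the class; for further cases it may hold less often.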